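Two bonds have to break in `O=[C:4]1[CH2:7][C@@:5](c2cccc(Cl)c2)(C(F)(F)F)[O:8]1>>O=[C:4]=[CH2:7].FC(F)(F)[C:5](c1cccc(Cl)c1)=[O:8]`: C7-C5 and O8-C4. No bond has to be made between atoms that stand apart in the reactant; the making here happens between atoms already joined: C7-C4 rises to a double bond, and C5-O8 rises to a double bond. The reactant, `O=[C:4]1[CH2:7][C@@:5](c2cccc(Cl)c2)(C(F)(F)F)[O:8]1`, is a four-membered lactone, and its ring runs from C4 to C7 to C5 to O8 and back to C4. C4 is the carbonyl carbon and carries the exocyclic oxygen. C7 is a methylene group. C5 is a quaternary carbon bearing the trifluoromethyl group and a meta-chlorophenyl ring, and O8 is the ring oxygen that joins C5 to the carbonyl carbon. Read around the ring, the two bonds that break stand opposite each other: they share no atom, and each ring atom parts with exactly one ring neighbour. Two fragments result. One holds C4 and C7: with the exocyclic oxygen still on C4 and both hydrogens still on C7, it is ketene, `[CH2:7]=[C:4]=O`, and C4 now has two neighbours, each joined to it by a double bond. The other holds C5 and O8: it is the ketone `[O:8]=[C:5](c1cccc(Cl)c1)C(F)(F)F`, in which C5 carries the trifluoromethyl group, the meta-chlorophenyl ring and O8. C5 bears four different groups in the reactant and is a stereocentre there; in the ketone it has three neighbours, so the stereocentre is gone. Read from right to left, the scheme is the joining of ketene to the ketone carbonyl, with C7 going to C5 and C4 going to O8. The drawing gives the connectivity of both ends. How high the saddle point stands between them is the question for the calculation.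

No structure was relaxed in a solvent: each number there rests on single points at the gas-phase geometries and is set against the gas phase; energies are electronic, at B3LYP-D3(BJ)/def2-SVP, the barrier counted from the minimum at the reactant end of the path; 0.5 kcal/mol or less counts as about the same. For this cleavage of the lactone the calculation gives a barrier of 53.0 kcal/mol in the gas phase. C5 is the ring carbon that carries both substituents, and C7 bears hydrogens alone. For acetonitrile, the conductor-like model raises the barrier by 2.0 kcal/mol; SMD raises it by 2.7 kcal/mol. For toluene, the conductor-like model raises the barrier by 1.1 kcal/mol; SMD raises it by 1.5 kcal/mol. Acetonitrile leaves the barrier 0.9 kcal/mol above where toluene leaves it, both in the conductor-like model. The chlorine and the three fluorine atoms stand outside the ring of the reactant, on the groups at C5. The charges are IAO charges. The labelled atoms are C4, C7, C5 and O8, the ring atoms of the reactant as drawn: at them C7-C5 and O8-C4 break, and C7-C4 and C5-O8 each rise to a double bond. The labelled atoms bear 0.27 e more charge, whatever its sign, at the transition state than at the reactant end of the path. In every 100 steps computed alike whose labelled atoms bear over 0.10 e more charge, signs aside, at the transition state, acetonitrile in the conductor-like model lowers the barrier in 64, raises it in 15 and leaves it about the same in 21: this step belongs to the 15 with the higher barrier; in SMD acetonitrile raises this step's barrier.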